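Here is the step in front of me: `[C@H]1([C@@H](O)[C@H]([C@H](n2c3ncnc(N)c3nc2)O1)O)C[N:6]1CCC[C@H]1CCN.C[CH2:1][Br:2]>>C[CH2:1][N@@+:6]1(C[C@H]2O[C@@H](n3cnc4c(N)ncnc43)[C@H](O)[C@@H]2O)CCC[C@H]1CCN.[Br-:2]`.

The forecaster reasoned that two neutral molecules would become an ion pair. The forecaster reasoned that only the molecule itself could stabilise that charge separation. It reasoned that the saddle point should be late and should carry considerable ionic character.

The change drawn is a halide displacement at carbon by a tertiary amine.

I read the drawn structures next. The substrate holds a five-membered ring with one nitrogen. That nitrogen is N6, and it carries three carbon neighbours. The bromoethane offers C1, a methylene carbon bearing a methyl group and Br2. N6-C1 forms. C1-Br2 breaks. In the product N6 is a positively charged centre with four carbon neighbours, and Br2 stands as bromide.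

I go back to the forecast now. The forecaster expected C1-Br2 to be stretched well beyond its normal length. The forecaster expected N6-C1 to be fairly well developed and clearly longer than a finished ammonium bond. The forecaster reasoned that the groups on N6 and the methyl group on C1 would keep that bond from getting much shorter. Those groups should also raise the barrier. N6 should be a fairly strong nucleophile. The forecaster thought the primary amine and the sugar hydroxyl groups could reach the departing bromide. Such contacts should lower the energy of the saddle point appreciably. They might also pull the bromide slightly further out. The forecaster judged that these contacts would leave the barrier lower than for a simple amine.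

OrbMol v2 (a neural network potential) gave both geometries and energies. Barriers start from the isolated molecules, as gas-phase electronic energy, except where stated.

How high is the climb? In the calculation, the reactants face a 24.3 kcal/mol barrier. The blind forecast of 18.0 kcal/mol for the barrier turned out 6.3 kcal/mol too low. The path was followed from a single starting conformer.

I turn to charge and bonds. GFN2-xTB yielded the Wiberg bond orders and the charges. Charge comes next. The bromoethane has taken up charge at the transition state, and the substrate has given up charge at the transition state.

Now C1-Br2. The optimised structure has C1-Br2 at 1.96 Å at the reactant end of the path. Beside it stands C1-Br2 at 2.55 Å at the saddle. The guess of 2.60 Å for C1-Br2 ended up 0.05 Å too long. The same bond carries a bond order of 0.52 for C1-Br2.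

Now the new bond. The computed geometry has N6-C1 at 1.51 Å in the path's last minimum. I set beside it a bond order of 0.36 for N6-C1 in the transition structure. I come to N6-C1 at 1.99 Å at the saddle. The forecast of 2.08 Å for N6-C1 was 0.09 Å too long. The potential aims to copy ωB97M-V with def2-TZVPD.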